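The forecaster could see the drawn structures, the bonds marked as changing, and the method to be used. It could see no energy, no optimised length and no bond order. The reaction is `[H]/N=[C:1]1/O[NH:7][C:5](=O)[CH:8]1C>>C[CH:8]=[C:5]=O.[H]/N=[C:1]1/O[NH:7]1`.

What do the structures themselves say? The reactant `[H]/N=[C:1]1/O[NH:7][C:5](=O)[CH:8]1C` is a five-membered ring made of C1, the ring oxygen, N7, C5 and C8. C1 carries an exocyclic imine, C5 a carbonyl oxygen, C8 a methyl group, and N7 a hydrogen. The ring falls into two pieces. C8-C1 breaks and N7-C5 breaks, while N7-C1 forms. C8 and C5 leave with the carbonyl oxygen as `C[CH:8]=[C:5]=O`, in which C8-C5 rises to a double bond. C1, the ring oxygen and N7 remain as a three-membered ring, `[H]/N=[C:1]1\[NH:7]O1`, still bearing the imine on C1.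

Where on the path would the saddle point lie? The forecaster judged the product side to be very unfavourable. It reasoned that a small ring holding both nitrogen and oxygen, set beside a cumulated ketene, should be costly to make. It expected a large part of that cost to be felt already at the saddle point, so that the transition state should lie late.

How far would the two breaking bonds be stretched? The forecaster expected both to be well stretched. It thought that the carbon-carbon bond was the stronger and less polarised of the two and should therefore be drawn out further. The nitrogen-carbon bond was thought to be helped in its breaking by a push from the carbonyl group, and the forecaster guessed a shorter distance for it.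

How high would the barrier be? The forecaster reasoned that the products would win no conjugative stabilisation to offset their cost. It expected a very high electronic barrier on these grounds.

Now the optimised geometry. The reacting atoms N7, C1, C8 and C5 form a ring of four atoms at the saddle point. The carbon-carbon bond starts with C8-C1 at 1.52 Å at the reactant end of the path, and the saddle point has C8-C1 at 1.68 Å at the transition state. The forecast of 2.25 Å for C8-C1 came out 0.57 Å too long.

The other breaking bond comes next. The reactant minimum has N7-C5 at 1.38 Å at the reactant end of the path, and the optimised saddle point shows N7-C5 at 2.19 Å at the transition state. For this distance, the forecast of 1.95 Å for N7-C5 came out 0.24 Å too short.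

The closing bond completes the geometry. The calculation finds N7-C1 at 1.53 Å, against N7-C1 at 1.40 Å at the product end of the path.

How far has each bond come in electronic terms? For what follows, the charges are IAO charges and the bond orders are of Wiberg's kind, in the IAO basis, at B3LYP-D3(BJ)/def2-SVP. In the computed bond orders, N7-C5 has made 80% of its change in bond order at the transition state, and N7-C1 has made 74% of its change in bond order. For the carbon-carbon bond, C8-C1 has made 29% of its change in bond order. Side by side, the bond order of C8-C1 at the transition state, 0.69, is larger than that of N7-C5, 0.23. As to the sequence, along the path C8-C1 lags behind N7-C5, and along the path N7-C1 changes before C8-C1. The path has a single stage, with a synchronicity of 0.74 at the transition state.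

Where does that place the saddle point? Over the whole set, the three forming and breaking bonds have made 61% of their change in bond order on average at the transition state. The blind forecast that the transition state would be late holds: the saddle point is late.

What remains is the energy. Here energies are given in electronic energy at ωB97M-V/def2-TZVP//B3LYP-D3(BJ)/def2-SVP in the gas phase, unless something else is named, and a barrier is counted from the minimum at the reactant end of the path. The two ends of the path are separated by a reaction energy of 61.7 kcal/mol in electronic energy between the minima at the two ends of the path at ωB97M-V/def2-TZVP//B3LYP-D3(BJ)/def2-SVP in the gas phase. The climb to the saddle point comes out as a barrier of 96.5 kcal/mol in electronic energy above the minimum at the reactant end of the path at ωB97M-V/def2-TZVP//B3LYP-D3(BJ)/def2-SVP in the gas phase. On this height, the blind forecast of 72.0 kcal/mol for the barrier in electronic energy above the minimum at the reactant end of the path at ωB97M-V/def2-TZVP//B3LYP-D3(BJ)/def2-SVP in the gas phase came out 24.5 kcal/mol too low.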